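`C=C[N:7]=[N+:5]=[N-:4].N#Cc1cccc([C:2]#[CH:6])c1>>C=C[n:7]1[n:5][n:4][cH:6][c:2]1-c1cccc(C#N)c1`

`C[N:7]=[N+:5]=[N-:4].N#Cc1cccc([C:2]#[CH:6])c1>>C[n:7]1[n:5][n:4][cH:6][c:2]1-c1cccc(C#N)c1`

Taken from left to right as drawn, the one reaction is a 1,3-dipolar cycloaddition of an azide to an alkyne and so is the other.

Both the vinyl member and the methyl member have the same alkyne partner and the same labelled atoms in the reacting core. The left-hand side of each holds two separate molecules. One is the alkyne: C6 carries a hydrogen and is triple-bonded to C2, and C2 carries a benzene ring with a cyano group in the meta position. The other is an organic azide, a chain of three nitrogens running N7, N5, N4, with N4 at the free end and the varied group on N7. The right-hand side of each holds one molecule, built around a five-membered ring of three nitrogens and two carbons.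

The bonds new on the right-hand side are N7-C2 and N4-C6: they join the two ends of the azide chain to the two alkyne carbons. N7 is bonded to C2, the carbon bearing the benzene ring, and N4 to C6, the carbon bearing the hydrogen. No link between two atoms is broken as drawn. What is gone is the triple bond C2-C6; its two carbons are neighbours in the ring.

The one group changed is the substituent on N7: a vinyl group in the vinyl member, a methyl group in the methyl member. On the left-hand side it sits directly on N7, the azide atom that receives one of the new bonds. On the right-hand side it sits on that same atom, now a ring atom, next to C2 and its benzene ring.

Reaction energies are ranked with their signs, the more negative being the lower, and not ranked at 1.0 kcal/mol or less apart; reactants and products keep their gas-phase structures, and the solvent model is applied to these in a single-point calculation; the level B3LYP-D3(BJ)/def2-SVP and electronic energy are common to the four reaction energies; for both members the reaction energy is taken between the separate, relaxed molecules of the two sides, right-hand side less left-hand side.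

In the gas phase the vinyl member shows a reaction energy of -69.7 kcal/mol, the methyl member one of -73.9 kcal/mol: a difference of 4.2 kcal/mol, and the methyl member lies lower.

In a conductor-like polarizable continuum model of toluene, -70.7 kcal/mol is computed as the reaction energy of the vinyl member, -75.0 kcal/mol as that of the methyl member; the difference comes to 4.3 kcal/mol, and the lower value belongs to the methyl member.

Subtracting the vinyl member's reaction energy from the methyl member's gives the energy of a formal exchange: the methyl member's reaction forwards, the vinyl member's backwards.

Between the gas phase and the conductor-like model of toluene the shifts in reaction energy are -1.0 kcal/mol for the vinyl member, -1.1 kcal/mol for the methyl member: the difference goes from -4.2 kcal/mol to -4.3 kcal/mol, a change of 0.1 kcal/mol.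

For this class the count runs over 420 pairs, which draw on 327 reactions: 0.2 kcal/mol is the median size of a difference's change, 0.6 kcal/mol that of a reaction energy's shift; in eight pairs out of ten the change is 0.6 kcal/mol or less; a lower member can be named in the gas phase in 264 pairs: in the conductor-like model of toluene the same member is lower in 237, the other in none, and the call is too close in 27; this pair was itself counted.

Given a further pair from this class, estimate the difference in the conductor-like model of toluene by the one in the gas phase; eight times out of ten the two lie within 0.6 kcal/mol; of the 264 ranked pairs the ranking survives in 237; one reaction energy alone shifts by 0.6 kcal/mol in the median, at least double the 0.2 kcal/mol of a difference; the 0.6 kcal/mol reflects how the differences scatter, not how accurate the continuum model is.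

This pair: a change of 0.1 kcal/mol in the difference, within the 0.6 kcal/mol that covers eight pairs in ten; the methyl member stays the lower member, in the gas phase and in the conductor-like model of toluene.

How often such an estimate holds was counted on some computed cases of the class; for further cases it may hold less often.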